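Let us put the step on the board: `C[S@@+:7]([CH2-:9])[CH2:1][CH2:4]c1ccc(C(F)(F)F)cc1>>C[S:7][CH3:9].FC(F)(F)c1ccc([CH:4]=[CH2:1])cc1`. Three bonds have to change as drawn: H4-C9 forms, H4-C4 breaks and C1-S7 breaks. Between C4 and C1, the drawing has a single bond on the left, and C4-C1 rises to a double bond on the right. S7 carries a positive formal charge, and C9, bonded to it, carries a negative one. C1 is a methylene group on S7. C4 bears H4 and the benzene ring, and the para position of that ring holds the trifluoromethyl group. Reading along the chain from C9, we pass S7, C1 and C4 and arrive at H4. On the right of the board stand the sulfide `CSC` and the alkene `C=Cc1ccc(C(F)(F)F)cc1`.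

As drawn, from left to right, this step is an alpha',beta elimination of a free sulfonium ylide over five centres, the ylide carbon taking the beta hydrogen, giving an alkene and a sulfide.

The saddle point and the minima on both sides are optimised at B3LYP-D3(BJ)/def2-SVP, and every further level on our list is a single point on those structures. How high is the barrier for this step? How much energy separates the two sides? And how far do these numbers differ from level to level?

What follows is electronic energy at B3LYP-D3(BJ)/def2-SVP in the gas phase wherever nothing else is named, with each barrier counted from the reactant at its lowest located minimum. The calculation finds a barrier of 8.9 kcal/mol in electronic energy above the reactant at its lowest located minimum at B3LYP-D3(BJ)/def2-SVP in the gas phase, together with a -32.5 kcal/mol reaction energy in electronic energy between the separate, relaxed molecules of the two sides at B3LYP-D3(BJ)/def2-SVP in the gas phase.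

Now the rest of our list, which we take in pairs that share a name. The opening pair starts with a barrier of 12.2 kcal/mol in electronic energy above the reactant at its lowest located minimum at M06-2X/6-31G(d)//B3LYP-D3(BJ)/def2-SVP in the gas phase, which comes with a -35.1 kcal/mol reaction energy in electronic energy between the separate, relaxed molecules of the two sides at M06-2X/6-31G(d)//B3LYP-D3(BJ)/def2-SVP in the gas phase. In electronic energy in the gas phase, the change from B3LYP-D3(BJ)/def2-SVP to M06-2X/6-31G(d)//B3LYP-D3(BJ)/def2-SVP raises the barrier, counted from the reactant at its lowest located minimum, by 3.3 kcal/mol.

What do we read for the partner in this pair? Its single point gives a barrier of 15.4 kcal/mol in electronic energy above the reactant at its lowest located minimum at M06-2X/def2-TZVP//B3LYP-D3(BJ)/def2-SVP in the gas phase, beside a -29.4 kcal/mol reaction energy in electronic energy between the separate, relaxed molecules of the two sides at M06-2X/def2-TZVP//B3LYP-D3(BJ)/def2-SVP in the gas phase. In electronic energy in the gas phase, the change from B3LYP-D3(BJ)/def2-SVP to M06-2X/def2-TZVP//B3LYP-D3(BJ)/def2-SVP raises the barrier, counted from the reactant at its lowest located minimum, by 6.5 kcal/mol.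

On to the second pair. Its entry on the split-valence basis set gives a barrier of 11.9 kcal/mol in electronic energy above the reactant at its lowest located minimum at ωB97X-D/def2-SVP//B3LYP-D3(BJ)/def2-SVP in the gas phase, with a -32.2 kcal/mol reaction energy in electronic energy between the separate, relaxed molecules of the two sides at ωB97X-D/def2-SVP//B3LYP-D3(BJ)/def2-SVP in the gas phase. In electronic energy in the gas phase, the change from B3LYP-D3(BJ)/def2-SVP to ωB97X-D/def2-SVP//B3LYP-D3(BJ)/def2-SVP raises the barrier, counted from the reactant at its lowest located minimum, by 3.0 kcal/mol.

And its partner? Here we write down a barrier of 12.6 kcal/mol in electronic energy above the reactant at its lowest located minimum at ωB97X-D/6-311+G(d,p)//B3LYP-D3(BJ)/def2-SVP in the gas phase, next to a -33.3 kcal/mol reaction energy in electronic energy between the separate, relaxed molecules of the two sides at ωB97X-D/6-311+G(d,p)//B3LYP-D3(BJ)/def2-SVP in the gas phase. In electronic energy in the gas phase, the change from B3LYP-D3(BJ)/def2-SVP to ωB97X-D/6-311+G(d,p)//B3LYP-D3(BJ)/def2-SVP raises the barrier, counted from the reactant at its lowest located minimum, by 3.7 kcal/mol.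

One entry remains on the board, and it has no partner. This single point gives a barrier of 9.3 kcal/mol in electronic energy above the reactant at its lowest located minimum at PBE0-D3(BJ)/def2-SVP//B3LYP-D3(BJ)/def2-SVP in the gas phase, with a -27.7 kcal/mol reaction energy in electronic energy between the separate, relaxed molecules of the two sides at PBE0-D3(BJ)/def2-SVP//B3LYP-D3(BJ)/def2-SVP in the gas phase. In electronic energy in the gas phase, the change from B3LYP-D3(BJ)/def2-SVP to PBE0-D3(BJ)/def2-SVP//B3LYP-D3(BJ)/def2-SVP moves the barrier, counted from the reactant at its lowest located minimum, by 0.4 kcal/mol, which counts as about the same.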